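`CC[N+:5](=[CH2:9])[O-:2].CC(C)/[CH:4]=[CH:1]\C`

Notes on this step. The bonds to make are C9-C1 and O2-C4, read straight off `CC[N+:5](=[CH2:9])[O-:2].CC(C)/[CH:4]=[CH:1]\C>>CC[N:5]1[CH2:9][C@@H:1](C)[C@@H:4](C(C)C)[O:2]1`. C9-N5 drops to a single bond, and C1-C4 drops to a single bond. N5-O2 is drawn single on both sides.

As drawn, from left to right, this step is a 1,3-dipolar cycloaddition of a nitrone to an alkene.

Who carries what, for later use. In `CC[N+:5](=[CH2:9])[O-:2]`, N5 holds the ethyl group and the formal positive charge, O2 holds the formal negative charge, and C9 is the methylene end on N5. In `CC(C)/[CH:4]=[CH:1]\C`, C4 holds the isopropyl group and C1 holds the methyl group, and these two groups are drawn cis across C1-C4. The new bonds pair the methylene end C9 with the methyl-bearing C1, and O2 with the isopropyl-bearing C4.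

Closing both gives a ring of five atoms in `CC[N:5]1[CH2:9][C@@H:1](C)[C@@H:4](C(C)C)[O:2]1`, running N5, C9, C1, C4, O2 and back to N5. That makes one oxygen, one nitrogen and three carbons in the ring, with O2 still bonded straight to N5. C9 ends up as a ring methylene between N5 and C1. C1 and C4 each keep one hydrogen and end up as stereocentres as drawn. The formal charges on N5 and O2 are gone in the drawing of the ring. Nothing leaves: every atom of the two partners ends up in the one molecule.

Conventions for everything below: unless the sentence names something else, read every energy as electronic energy at B3LYP-D3(BJ)/def2-SVP in the gas phase and every barrier as measured from the complex of the two partners. Also, bond orders are Wiberg bond orders in the IAO basis.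

Now the path itself, with C9 and C1 as one pair of atoms to watch and O2 and C4 as the other. At 3% of the stretch of the path in which the bonds change, the electronic energy at B3LYP-D3(BJ)/def2-SVP in the gas phase is 6.5 kcal/mol above the complex of the two partners, with C9-C1 at 2.75 Å (bond order 0.05), O2-C4 at 2.59 Å (0.05).

Where does the transition state lie? The transition state lies at 46% of the stretch of the path in which the bonds change.

What do C9-C1 and O2-C4 look like at that saddle point? At 46% of the stretch of the path in which the bonds change, the electronic energy at B3LYP-D3(BJ)/def2-SVP in the gas phase is 15.2 kcal/mol above the complex of the two partners, with C9-C1 at 2.14 Å (bond order 0.40), O2-C4 at 2.19 Å (0.31).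

How high is it, at both levels? The climb to it comes out as a barrier that comes to 15.2 kcal/mol in electronic energy above the complex of the two partners at B3LYP-D3(BJ)/def2-SVP in the gas phase. Beside it stands a barrier that comes to 18.1 kcal/mol in electronic energy above the complex of the two partners at ωB97M-V/def2-TZVP//B3LYP-D3(BJ)/def2-SVP in the gas phase.

Is this transition state early or late? Early or late is judged here by the bond orders: on average the two forming bonds have come 37% of their way at the transition state (early under 40%, late over 60%), which makes it early; the place on the way, in per cent of the stretch, is a second measure. Along the path the bonds change in one stage.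

Back to the same two pairs, C9 with C1 and O2 with C4, further along the stretch. At 75% of the stretch of the path in which the bonds change, the electronic energy at B3LYP-D3(BJ)/def2-SVP in the gas phase is 1.3 kcal/mol above the complex of the two partners, with C9-C1 at 1.72 Å (bond order 0.84), O2-C4 at 1.91 Å (0.65).

At 75% of that stretch the path is not yet at its end: the energy there lies 25.0 kcal/mol above the minimum at the product end of the path. The step carries a -23.7 kcal/mol reaction energy in electronic energy between the minima at the two ends of the path at B3LYP-D3(BJ)/def2-SVP in the gas phase.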